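Two reactions to keep side by side: the 3-fluorophenyl member, `Fc1cccc(C[N+:8]([B-:7](F)(F)[CH2:6][CH:4]=[CH2:3])=[CH2:5])c1>>Fc1cccc(C[N:8]([B:7](F)F)[CH2:5][CH2:3][CH:4]=[CH2:6])c1`, and the trifluoroacetyl member, `O=C(C[N+:8]([B-:7](F)(F)[CH2:6][CH:4]=[CH2:3])=[CH2:5])C(F)(F)F>>O=C(C[N:8]([B:7](F)F)[CH2:5][CH2:3][CH:4]=[CH2:6])C(F)(F)F`.

Read from left to right, both reactions drawn here are of one class: each is a transfer of the allyl group from boron to the imine carbon within the adduct of an allylborane with an imine, over a ring of six, giving an aminoborane.

What stays the same in both is the core. B7 carries two fluorines and an allyl chain, bonded through C6, with C4 next along and C3 at the alkene end; C3 and C4 share the double bond. B7 is also bonded to N8, and N8 is double-bonded to the methylene carbon C5. As drawn, B7 has a formal minus charge and N8 a formal plus charge. The reacting atoms C3, C4, C6, B7, N8 and C5 make up a ring of six. In both members C3-C5 forms and C6-B7 breaks. In the same step C4-C6 rises to a double bond, while C3-C4 and N8-C5 each drop to a single bond.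

N8 has one further substituent, a methylene carbon, and the one changed group hangs on it. In the 3-fluorophenyl member that is a benzene ring with fluorine meta to the methylene; in the trifluoroacetyl member, a ketone carbonyl carrying a trifluoromethyl group. Either way the group stands outside the ring of reacting atoms, further off from the atoms that gain or lose a bond.

Each product is an uncharged aminoborane: N8 keeps B7 with its two fluorines and the substituted methylene, and now carries the chain C5, C3, C4, C6, with the terminal alkene between C4 and C6.

The geometries come from B3LYP-D3(BJ)/def2-SVP for both levels; the two barriers have the same kind of zero: the reactant at its lowest located minimum; the kind of energy and the medium stay the same throughout: electronic energy, in the gas phase; two barriers that lie 1.0 kcal/mol or less apart count as too close to call.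

The 3-fluorophenyl member's barrier stands at 5.1 kcal/mol and the trifluoroacetyl member's at 3.5 kcal/mol at B3LYP-D3(BJ)/def2-SVP; between the two lies a gap of 1.6 kcal/mol, the trifluoroacetyl member being the lower.

The 3-fluorophenyl member comes to a barrier of 7.0 kcal/mol at B3LYP-D3(BJ)/def2-TZVP, the trifluoroacetyl member to one of 4.5 kcal/mol: the trifluoroacetyl member has the lower barrier, by 2.5 kcal/mol.

The change from B3LYP-D3(BJ)/def2-SVP to B3LYP-D3(BJ)/def2-TZVP moves the 3-fluorophenyl member's barrier by +1.9 kcal/mol and the trifluoroacetyl member's by +1.0 kcal/mol; with its sign, as the trifluoroacetyl member's barrier less the 3-fluorophenyl member's, the gap reads -1.6 kcal/mol and then -2.5 kcal/mol: a move of 0.9 kcal/mol.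

Taking the counted pairs of the class together, 101 pairs of 97 reactions, a single barrier moves by a median of 1.5 kcal/mol, the gap of a pair by a median of 0.3 kcal/mol, signs left aside; eight of ten gaps stay within 0.5 kcal/mol; 71 of the pairs have a gap that is called at B3LYP-D3(BJ)/def2-SVP: at B3LYP-D3(BJ)/def2-TZVP the order is kept in 66 of these, turned round in none and too close to call in 5; the count takes in this pair too.

Where a further pair of the class comes in, take the gap at B3LYP-D3(BJ)/def2-SVP as the estimate of the gap at B3LYP-D3(BJ)/def2-TZVP, usually to within 0.5 kcal/mol; against a gap's 0.3 kcal/mol, a barrier's own median move is 1.5 kcal/mol: twice as much or more; none of these numbers says how accurate either level is.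

This pair's gap moves by 0.9 kcal/mol, beyond the allowance of 0.5 kcal/mol; the order of the two holds, with the trifluoroacetyl member the lower at B3LYP-D3(BJ)/def2-SVP as at B3LYP-D3(BJ)/def2-TZVP.

How often such an estimate holds was counted on some computed cases of the class; for further cases it may hold less often.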